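Which bonds does this step make, and where does it stand within its class? In `COC(=O)[CH:2]=[N+:4]=[N-:8].CN(C)C(=O)[C:7]#[N:3]>>COC(=O)[C@@H:2]1[N:4]=[N:8][N:3]=[C:7]1C(=O)N(C)C`, the reacting carbon C2 bears one hydrogen and a methyl ester group, and the reacting carbon C7 bears a dimethylamide group through its carbonyl carbon. As drawn, from left to right, this step is a 1,3-dipolar cycloaddition of a diazo compound to a nitrile. In the diazo compound `COC(=O)[CH:2]=[N+:4]=[N-:8]`, C2 is drawn with a double bond to N4, which carries a formal plus charge and is bonded to the end nitrogen N8, which carries a formal minus charge. In the nitrile `CN(C)C(=O)[C:7]#[N:3]`, C7 and N3 share a triple bond, and N3 has no other neighbour. The product `COC(=O)[C@@H:2]1[N:4]=[N:8][N:3]=[C:7]1C(=O)N(C)C` carries no formal charge, and its ring has five atoms, two carbons and three nitrogens, in the sequence C2, N4, N8, N3, C7. Two bonds form: C2-C7 joins the diazo carbon to the nitrile carbon, and N8-N3 joins the two end nitrogens. C2-N4 drops to a single bond, and C7-N3 drops to a double bond. No connection between labelled atoms is gone. In the product, C2 has four neighbours, namely hydrogen, the ester carbonyl carbon, N4 and C7, and it is drawn as a stereocentre. The geometries come from B3LYP-D3(BJ)/def2-SVP and stay the same at both levels; a reaction energy is the difference between the separate, relaxed molecules of the two sides; the energies are electronic, in the gas phase. For this step the calculation gives a reaction energy of -6.5 kcal/mol at B3LYP-D3(BJ)/def2-SVP and of -8.8 kcal/mol at ωB97M-V/def2-TZVP: a shift of -2.3 kcal/mol. Within the class, over 63 counted steps, the shift has a median of -2.8 kcal/mol, eight of ten from -4.2 kcal/mol to -0.4 kcal/mol; this step is among those counted and lies inside that span. On a further step of the class, the class's rule gives its reaction energy at ωB97M-V/def2-TZVP as the one at B3LYP-D3(BJ)/def2-SVP less 2.8 kcal/mol, give or take 2.4 kcal/mol (how far the span above reaches from its median); it is the shift's spread that the margin measures: how near either level comes to the true value is another matter. This step by the rule: -6.5 kcal/mol less 2.8 kcal/mol comes to -9.3 kcal/mol; the calculation at ωB97M-V/def2-TZVP has -8.8 kcal/mol; 0.5 kcal/mol apart, inside the margin.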